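`CS/[CH:1]=[CH:5]/[CH:7]=[CH2:2].COC(=O)[CH:3]=[CH2:8]`

Both reactions join the same diene, `[CH2:2]=[CH:7]/[CH:5]=[CH:1]/SC`, to an alkene that bears a carbonyl group. The diene carries a methylthio group on C1, one end of its four-carbon chain, and C2 at the other end is a methylene carbon. In the alkene partner the carbonyl group sits on C3, and C8 is the methylene end. The two bonds that form are C2-C8 and C1-C3. C7-C5 rises to a double bond, while C2-C7, C5-C1 and C8-C3 each drop to a single bond. In both members the reacting atoms form a ring of six atoms at the transition state, and the shape is exo, with the carbonyl group on C3 s-cis to the reacting C8-C3 double bond.

The one change is the group on C3: methoxycarbonyl in `[CH2:8]=[CH:3]C(=O)OC` and dimethylcarbamoyl in `[CH2:8]=[CH:3]C(=O)N(C)C`. C3 is an atom that gains a bond, so the varied group stands directly on a reacting atom. The carbonyl carbon of that group is joined to C3, and it carries a methoxy oxygen in one member and a dimethylamino nitrogen in the other.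

From the structures the forecaster reasoned that the barrier would hang on how strongly the carbonyl would lower the empty orbital of the alkene. It reasoned that the nitrogen lone pair would feed into the carbonyl more effectively than the oxygen would, and that this would blunt the pull on the alkene. The forecaster expected the methoxycarbonyl member to keep the alkene more polarised. The forecaster expected that member to have the lower barrier, and it guessed a definite size for the gap between the two.

Barriers are counted from the separated molecules; unless something else is named they are given in electronic energy, in the gas phase, at ωB97M-V/def2-TZVP//B3LYP-D3(BJ)/def2-SVP. On the order of the two members, the blind forecast that the methoxycarbonyl member would have the lower barrier does not hold: the barrier in electronic energy above the separated molecules at ωB97M-V/def2-TZVP//B3LYP-D3(BJ)/def2-SVP in the gas phase for the methoxycarbonyl member, 15.4 kcal/mol, is higher than that for the dimethylcarbamoyl member, 12.9 kcal/mol. The blind forecast of 2.0 kcal/mol for the gap by which the methoxycarbonyl member would lie below the other, both barriers taken in electronic energy above the separated molecules at ωB97M-V/def2-TZVP//B3LYP-D3(BJ)/def2-SVP in the gas phase, came out 4.5 kcal/mol too large. In the calculation, the barrier in electronic energy above the separated molecules at ωB97M-V/def2-TZVP//B3LYP-D3(BJ)/def2-SVP in the gas phase of the methoxycarbonyl member lies 2.5 kcal/mol above that of the dimethylcarbamoyl member.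

The next place to look is the pair of transition states. The charges are IAO charges and the bond orders are of Wiberg's kind, in the IAO basis, at B3LYP-D3(BJ)/def2-SVP. The varied group stands on C3. The bond to ask about next is C1-C3. C1-C3 at the transition state of the dimethylcarbamoyl member, 2.53 Å, is shorter than that bond at the transition state of the methoxycarbonyl member, 2.62 Å. The other new bond is C2-C8, between the methylene ends of the two partners. The two members are about the same in the C2-C8 distance, the charge on C2, the charge on C1, the charge on C8 and the charge on C3, all at the transition state.

Each member can then be read on its own. The optimised structures show 2.00 Å for C2-C8 and 2.62 Å for C1-C3 at the transition state of the methoxycarbonyl member, and C2-C8 is further along than C1-C3 at the transition state of the methoxycarbonyl member. The other structure has 2.03 Å for C2-C8 and 2.53 Å for C1-C3 at the transition state of the dimethylcarbamoyl member, and at the transition state of the dimethylcarbamoyl member, C1-C3 is less advanced than C2-C8. The transition state is early in both members. At the product end of the step, the reaction energy in electronic energy between the separate, relaxed molecules of the two sides at ωB97M-V/def2-TZVP//B3LYP-D3(BJ)/def2-SVP in the gas phase for the dimethylcarbamoyl member, -47.0 kcal/mol, and that for the methoxycarbonyl member, -46.2 kcal/mol, are about the same. The method used for the geometries offers a second pair of barriers, and the barrier in electronic energy above the separated molecules at B3LYP-D3(BJ)/def2-SVP in the gas phase for the methoxycarbonyl member, 7.4 kcal/mol, is higher than that for the dimethylcarbamoyl member, 5.2 kcal/mol.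

Does the barrier go along with the C1-C3 distance at the transition state in this pair?

In this pair the lower barrier in electronic energy above the separated molecules at ωB97M-V/def2-TZVP//B3LYP-D3(BJ)/def2-SVP in the gas phase goes with the shorter C1-C3 distance at the transition state.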